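How high is the barrier of this step, and which number do I quote when one saddle point can be given several?

Let us begin with the drawing: `CS[C:6](=[S:4])[O:9][C@H:7](CCC(=O)C(F)(F)F)[CH3:2]>>CS[C:6]([SH:4])=[O:9].O=C(CC[CH:7]=[CH2:2])C(F)(F)F`. C6 carries a methylthio group, is double-bonded to S4 and single-bonded to O9. O9 sits on C7, a carbon that also holds one hydrogen, the methyl carbon C2 and a chain ending in a trifluoromethyl ketone. H2 is one of the three hydrogens on C2. Reading across the arrow, the H2-S4 bond forms, while the H2-C2 bond and the C7-O9 bond break. C2-C7 gains double-bond character, O9-C6 rises to a double bond and C6-S4 drops to a single bond. S4, C6, O9, C7, C2 and H2 make up a ring of six atoms at the transition state.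

The step drawn here, read from left to right, is a Chugaev elimination.

Before any number, consider what a forecaster would say from these structures alone. The forecaster reasoned that H2 sits on a methyl group with no special activation. It expected the remote chain with the trifluoromethyl ketone to exert only a mild inductive effect. The forecaster argued that the thiocarbonyl sulfur is a weak base and that the carbon-oxygen bond is strong. It thought the terminal alkene would offer no extra stabilization to lower the barrier. For the reaction energy, the forecaster reasoned that the step trades a carbon-oxygen single bond and a carbon-hydrogen bond for a carbon-carbon pi bond and a sulfur-hydrogen bond. It expected the carbonyl gained in place of the thiocarbonyl to be the main driving force. The forecaster judged that the weak sulfur-hydrogen bond and the alkene pi bond would only partly compensate for the lost sigma bonds. It concluded that the step would be exothermic.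

Now for the number you asked about. Unless something else is named, an energy here is an electronic energy at ωB97M-V/def2-TZVP on geometries from B3LYP-D3(BJ)/def2-SVP in the gas phase and a barrier is counted from the reactant at its lowest located minimum. Counted that way, the step has a barrier that comes to 41.7 kcal/mol above the reactant at its lowest located minimum, in electronic energy at ωB97M-V/def2-TZVP//B3LYP-D3(BJ)/def2-SVP in the gas phase. The blind forecast of 34.0 kcal/mol for the barrier in electronic energy above the reactant at its lowest located minimum at ωB97M-V/def2-TZVP//B3LYP-D3(BJ)/def2-SVP in the gas phase was 7.7 kcal/mol too low.

That is one number for this saddle point, and the same structures can give others. Keeping the structures of the saddle point and of the minima on both sides as B3LYP-D3(BJ)/def2-SVP gave them, the barrier in electronic energy above the reactant at its lowest located minimum in the gas phase is 34.5 kcal/mol at B3LYP-D3(BJ)/def2-SVP, 41.3 kcal/mol at M06-2X/6-311+G(d,p), 38.1 kcal/mol at PBE0-D3(BJ)/def2-TZVP, 39.5 kcal/mol at ωB97X-D/6-311+G(d,p) and 41.7 kcal/mol at ωB97M-V/def2-TZVP. To begin, set against B3LYP-D3(BJ)/def2-SVP, M06-2X/6-311+G(d,p)//B3LYP-D3(BJ)/def2-SVP raises the barrier, counted from the reactant at its lowest located minimum, by 6.8 kcal/mol; both barriers are in electronic energy in the gas phase. Next, set against B3LYP-D3(BJ)/def2-SVP, PBE0-D3(BJ)/def2-TZVP//B3LYP-D3(BJ)/def2-SVP raises the barrier, counted from the reactant at its lowest located minimum, by 3.6 kcal/mol; both barriers are in electronic energy in the gas phase. Then, set against B3LYP-D3(BJ)/def2-SVP, ωB97X-D/6-311+G(d,p)//B3LYP-D3(BJ)/def2-SVP raises the barrier, counted from the reactant at its lowest located minimum, by 5.0 kcal/mol; both barriers are in electronic energy in the gas phase.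

The medium comes last. Starting with the polar solvent, at B3LYP-D3(BJ)/def2-SVP, in electronic energy, a conductor-like polarizable continuum model of acetonitrile in place of the gas phase lowers the barrier, counted from the reactant at its lowest located minimum, by 2.7 kcal/mol. Alongside that, at B3LYP-D3(BJ)/def2-SVP, in electronic energy, the SMD (solvation model based on density) continuum model of acetonitrile in place of the gas phase lowers the barrier, counted from the reactant at its lowest located minimum, by 2.9 kcal/mol. Moving to the other solvent, at B3LYP-D3(BJ)/def2-SVP, in electronic energy, a conductor-like polarizable continuum model of toluene in place of the gas phase lowers the barrier, counted from the reactant at its lowest located minimum, by 1.3 kcal/mol. With the second model, at B3LYP-D3(BJ)/def2-SVP, in electronic energy, the SMD (solvation model based on density) continuum model of toluene in place of the gas phase lowers the barrier, counted from the reactant at its lowest located minimum, by 1.3 kcal/mol.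

Where does the step lead? The path ends on a reaction energy that comes to 6.0 kcal/mol between the minima at the two ends of the path, in electronic energy at ωB97M-V/def2-TZVP//B3LYP-D3(BJ)/def2-SVP in the gas phase. The same two ends show a reaction energy that comes to 7.2 kcal/mol between the minima at the two ends of the path, in electronic energy at B3LYP-D3(BJ)/def2-SVP in the gas phase. The step closes with a reaction energy that comes to 15.5 kcal/mol between the separate, relaxed molecules of the two sides, in electronic energy at ωB97M-V/def2-TZVP//B3LYP-D3(BJ)/def2-SVP in the gas phase. The blind forecast of -5.0 kcal/mol for the reaction energy in electronic energy between the separate, relaxed molecules of the two sides at ωB97M-V/def2-TZVP//B3LYP-D3(BJ)/def2-SVP in the gas phase was 20.5 kcal/mol too low.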